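Look at this drawing with me, starting from the groups beside the reacting atoms: `C[C:6]1=[CH:5]C=[C:7](C(=O)C(F)(F)F)[CH2:12][CH2:10]1.Cl[C:3]#[CH:8]>>C[c:6]1[cH:5]c[c:7](C(=O)C(F)(F)F)[cH:12][cH:10]1.Cl[CH:3]=[CH2:8]`. As drawn, from left to right, this step is a transfer of two hydrogens from a cyclohexadiene to an alkyne, drawn as one step. What is the molecule on the left? It is a six-membered carbon ring with two double bonds: one is C6-C5, and the other joins C7 to an unlabelled ring carbon that is bonded to C5. C12 and C10 are neighbouring methylene carbons of that ring. C12 is bonded to C7, and C7 carries the trifluoroacetyl group. C10 is bonded to C6, and C6 carries a methyl group. What is the partner? It is chloroethyne: C3 bears the chlorine, C8 bears a hydrogen, and C8-C3 is a triple bond. And on the right? The ring is now a benzene ring, with the methyl and trifluoroacetyl groups at opposite ring positions, C6 and C7, and the other product is chloroethene. Which bonds are gone? H12-C12 and C10-H10 break, one from each methylene carbon. Which are new? H12-C8 and H10-C3 form: H12 passes to C8, and H10 passes to the chlorine-bearing C3. C8 is now a methylene end, and C8-C3 is a double bond. C12-C10, C12-C7 and C10-C6, single on the left, gain double-bond character in the benzene ring, and C6-C5, double on the left, is a bond of that benzene ring. The two levels differ in how the energy is computed, not in the structures: the geometries are those of B3LYP-D3(BJ)/def2-SVP; the energies are electronic, in the gas phase; a reaction energy is the difference between the separate, relaxed molecules of the two sides. At M06-2X/def2-TZVP this step's reaction energy is -51.3 kcal/mol; at ωB97M-V/def2-TZVP it is -52.5 kcal/mol, a shift of -1.2 kcal/mol. Among the 46 steps counted for this class, the same change of level shifts the reaction energy by -0.8 kcal/mol in the median, by -1.2 kcal/mol to -0.2 kcal/mol in eight of ten; this step, not one of those counted, lies at the lower end of that span. For a further step in this class, the estimate of the reaction energy at ωB97M-V/def2-TZVP is the value at M06-2X/def2-TZVP less 0.8 kcal/mol, allowing 0.6 kcal/mol (how far that span reaches from its median); what the margin covers is the shift's spread among the counted steps, not the error of either level; 0.6 kcal/mol of margin on a median of 0.8 kcal/mol is more than half: what carries to a further step is the direction of the shift more than its size. Worked on this step, -51.3 kcal/mol less 0.8 kcal/mol makes -52.1 kcal/mol; the value computed at ωB97M-V/def2-TZVP is -52.5 kcal/mol; the difference, 0.4 kcal/mol, is inside the margin; if the 0.8 kcal/mol is left out, the gap comes to 1.2 kcal/mol.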